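The bonds to be made and broken are read from the labels of the reaction `O=c1o[cH:5][cH:2][cH:8][c:3]1F.OC[C:1]#[CH:6]>>O=C1O[C@H:5]2[CH:2]=[CH:8][C@:3]1(F)[C:1](CO)=[CH:6]2`. As drawn, from left to right, this step is a Diels-Alder reaction of a 2-pyrone with an alkyne. Two bonds form, C3-C1 and C5-C6, and none breaks. The pyrone is a ring of carbon atoms closed by a ring oxygen, with a carbonyl group on the carbon next to that oxygen. Within that ring, C3 bears fluorine and is bonded to the carbonyl carbon, while C5 bears a hydrogen and is bonded to the ring oxygen. The alkyne is terminal, with a hydroxymethyl group on C1 and a hydrogen on C6. The new bonds join the hydroxymethyl-bearing alkyne carbon to the fluorine-bearing C3, and the hydrogen-bearing alkyne carbon to C5. C2-C5 drops to a single bond, and C3-C8 drops to a single bond as well. C8-C2 rises to a double bond, and the triple bond C1-C6 becomes a double bond. The product is a bicyclic lactone with C5 and C3 as bridgeheads, joined by three links of two atoms each: the ring oxygen with the carbonyl carbon, C2 with C8, and C6 with C1. Both bridgeheads are drawn as stereocentres. Both levels are run on one set of geometries, from B3LYP-D3(BJ)/def2-SVP; all energies are electronic energies in the gas phase; reaction energies are differences between the separate, relaxed molecules of the two sides. From B3LYP-D3(BJ)/def2-SVP to B3LYP-D3(BJ)/def2-TZVP this step's reaction energy goes from -41.1 kcal/mol to -33.3 kcal/mol: the reaction energy shifts by +7.8 kcal/mol. Among the 389 steps counted for this class, shifts run from +6.3 kcal/mol to +8.0 kcal/mol in eight cases of ten, with a median of +7.0 kcal/mol; this step, one of those counted, lies inside that span. With a further step of this class in hand, the reaction energy at B3LYP-D3(BJ)/def2-TZVP is estimated as the one at B3LYP-D3(BJ)/def2-SVP plus 7.0 kcal/mol, with a margin of 1.0 kcal/mol (how far the span above reaches from its median); that margin is on the change of level alone. On this step: -41.1 kcal/mol plus 7.0 kcal/mol gives -34.1 kcal/mol; the calculation at B3LYP-D3(BJ)/def2-TZVP has -33.3 kcal/mol; the difference, 0.8 kcal/mol, is inside the margin. On the same geometries the more reliable ωB97M-V/def2-TZVP gives this step a reaction energy of -42.6 kcal/mol.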